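The forecaster could see two drawn structures and the list of bonds that change; it could see no energy, no length and no bond order. The starting material is `C=CCOc1ccccc1Br`, a benzene ring that carries an allyloxy group with a bromine on the neighbouring ring carbon. The product is `C=CC[C@H]1C=CC=C(Br)C1=O`, a ring ketone in which the allyl group hangs from carbon. With the reacting atoms labelled, the step reads `Brc1c[cH:9][cH:7][cH:6][c:10]1[O:2][CH2:5][CH:11]=[CH2:8]>>BrC1=C[CH:9]=[CH:7][C@H:6]([CH2:8][CH:11]=[CH2:5])[C:10]1=[O:2]`. O2-C5 breaks and C6-C8 forms. In the drawings C10-O2 rises to a double bond and C5-C11 rises to a double bond, C8-C11 drops to a single bond, the ring loses its aromaticity as C6-C7 and C6-C10 become single bonds, and the allyl group ends up attached through its other end. The bromine stays where it was, on the ring carbon on the other side of C10 from C6. The transition state asked about is the boat, with six of the labelled atoms in a ring.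

The forecaster reasoned that electrons would move around this ring of atoms in one go, with both the making and the breaking partly advanced at the top. It reasoned that the barrier should exceed that of an ether without a benzene ring, because the ring gives up its special stability in this step. It thought the boat should cost more than the chair because the two three-atom fragments would eclipse each other. The bromine was expected to add a small amount through electron withdrawal. For the geometry, the forecaster pictured the carbon-oxygen bond as clearly stretched and expected the new carbon-carbon bond to be still long. With both bonds at intermediate lengths, the forecaster judged the transition state central.

Now to the optimised saddle point, beginning with the new bond. The structure there has C6-C8 measuring 2.28 Å at the transition state, against C6-C8 measuring 1.57 Å at the product end of the path. On this distance, the blind forecast of 2.25 Å for C6-C8 at the transition state is 0.03 Å shorter than the calculated value and counts as a hit. The ether bond starts with O2-C5 measuring 1.42 Å at the reactant end of the path, and the saddle point shows O2-C5 measuring 2.25 Å at the transition state. The forecast of 2.00 Å for O2-C5 is 0.25 Å shorter than the calculated value.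

Lengths tell only part of how far each bond has come. A word on definitions: the charges are IAO charges and the bond orders are of Wiberg's kind, in the IAO basis, at B3LYP-D3(BJ)/def2-SVP. By that count, C6-C8 stands at 36% of its change in bond order at the transition state, and O2-C5 stands at 77% of its change in bond order. Oxygen carries a charge of -0.32 e on O2 at the reactant end of the path and a charge of -0.45 e on O2 at the transition state. Averaged over the pair, on average the two forming and breaking bonds stand at 56% of their change in bond order. As to where the saddle point lies along the way, the blind forecast that the transition state would be central holds: the transition state is central.

What remains is the height of the climb. For the convention, unless something else is named, an energy here is an electronic energy at ωB97M-V/def2-TZVP on geometries from B3LYP-D3(BJ)/def2-SVP in the gas phase, and a barrier is counted from the minimum at the reactant end of the path. The product end of the path shows a reaction energy in electronic energy between the minima at the two ends of the path at ωB97M-V/def2-TZVP//B3LYP-D3(BJ)/def2-SVP in the gas phase that comes to 10.4 kcal/mol. The choice of functional matters for the climb: with the saddle point and the minima on both sides kept as optimised at B3LYP-D3(BJ)/def2-SVP, the barrier in electronic energy above the minimum at the reactant end of the path in the gas phase comes to 35.4 kcal/mol at B3LYP-D3(BJ)/def2-SVP, 44.7 kcal/mol at M06-2X/6-31G(d), 44.2 kcal/mol at M06-2X/def2-TZVP, 37.8 kcal/mol at PBE0-D3(BJ)/def2-TZVP and 42.8 kcal/mol at ωB97M-V/def2-TZVP. Regarding that final figure, the blind forecast of 38.0 kcal/mol for the barrier in electronic energy above the minimum at the reactant end of the path at ωB97M-V/def2-TZVP//B3LYP-D3(BJ)/def2-SVP in the gas phase lies 4.8 kcal/mol under the calculated value.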